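Where on its path does the saddle point of the step `N#CC[C:6]#[N+:1][S-:5].CS[CH:9]=[CH2:2]>>CS[C@H:9]1[C:6](CC#N)=[N:1][S:5][CH2:2]1` lie, and how does that place stand among the other steps of its class?

Two bonds have to be made, C6-C9 and S5-C2, and none has to be broken outright. C6-N1 goes from the triple bond drawn on the left to a double bond on the right, and C9-C2 drops to a single bond. As drawn, from left to right, this step is a 1,3-dipolar cycloaddition of a nitrile sulfide to an alkene.

One partner, `N#CC[C:6]#[N+:1][S-:5]`, is the nitrile sulfide. Its reacting atoms form a chain of three, C6, N1 and S5 in that order, with C6 triply bonded to N1 and N1 singly bonded to S5. As drawn, N1 carries a formal positive charge and S5 a formal negative one. S5 has no substituent beyond N1. C6 bears a cyanomethyl group: a methylene carbon is attached to C6, and that methylene carbon holds the cyano group.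

The other partner, `[CH2:2]=[CH:9]SC`, is the alkene, a vinyl group attached to a sulfur that also holds a methyl group. Its two alkene carbons differ as drawn. C9 bears one hydrogen and the methylthio group, whose sulfur is attached directly to it. C2 is a methylene end with two hydrogens.

The labels show how the ends pair up: C6 of the nitrile sulfide joins C9, the carbon that holds the methylthio group, and S5 joins the methylene end C2.

The product, `CS[C@@H:9]1[CH2:2][S:5][N:1]=[C:6]1CC#N`, is a five-membered ring with one sulfur, one nitrogen and three carbons in it, and it carries no formal charge. Going round it from C9, C9 is bonded to C6, C6 is double-bonded to N1, N1 is bonded to S5, S5 to C2, and C2 to C9. C2 keeps its two hydrogens and stands between S5 and C9. C9 keeps its hydrogen and its methylthio group and is a stereocentre in the product, drawn with one configuration. The methylthio group and the cyanomethyl group stand on adjacent ring carbons, C9 and C6.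

How far a bond has come means the share that it has made of its change in Wiberg bond order between the path's two ends; energies are electronic, at B3LYP-D3(BJ)/def2-SVP, in the gas phase, counted from the complex of the two partners. The barrier comes to 12.6 kcal/mol, the reaction energy to -39.7 kcal/mol. The saddle point in numbers: C6-C9 2.26 Å (bond order 0.28) and S5-C2 2.72 Å (bond order 0.28). On the mean the two forming bonds have come 28% of their way at the saddle point; the 410 steps of its class computed alike show a median of 27%, eight of ten between 22% and 32%: this step lies inside that span. Cut in two at their median reaction energy, -33.6 kcal/mol, these steps part so: the more downhill half has its saddle points at a median of 26%, the other half at 29%: in this class the bonds have come less far at the saddle points of the more downhill steps; this step is of the more downhill half. Three classes computed alike, in the order of their median reaction energies, each with that median and with the median of how far the bonds have come at its saddle points: this step's own class, 410 steps: -33.6 kcal/mol, 27%; 66 steps of the kind a transfer of two hydrogens from formic acid to a carbonyl group, drawn as one step: -17.7 kcal/mol, 42%; 284 steps of the kind a four-electron ring opening of a 1-azetine: -6.2 kcal/mol, 46%. A next step of this step's class has 5 points to allow for around the class's median: eight of ten or more of its steps keep within that; less far the more downhill that next step is. On the same geometries the more reliable ωB97M-V/def2-TZVP gives this step a reaction energy of -48.7 kcal/mol. At ωB97M-V/def2-TZVP the median reaction energy for this step's class would be about -44 kcal/mol in place of -33.6 kcal/mol.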